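The structures as drawn, `[cH:1]1[cH:2][n:4][n:7][cH:6][n:8]1.CC(C)[C:3](C)=[CH2:10]>>CC(C)[C@:3]1(C)[C@H:2]2[CH:1]=[N:8][C@H:6]([N:7]=[N:4]2)[CH2:10]1`, put one hydrogen on each of the ring carbons C2 and C6, a methyl group and an isopropyl group on the alkene carbon C3, and two hydrogens on its partner C10. As drawn, from left to right, this step is a Diels-Alder reaction of an azine with an alkene. The azine `[cH:1]1[cH:2][n:4][n:7][cH:6][n:8]1` is a six-membered ring of three carbons and three nitrogens, with C1, C2, N4, N7, C6 and N8 in ring order. N4 and N7 are neighbours, N8 stands between C6 and C1, and C1 carries a hydrogen of its own. C2 and C6 lie opposite each other across the ring: C2 has the neighbours C1 and N4, and C6 has the neighbours N7 and N8. The alkene `[CH2:10]=[C:3](C)C(C)C` holds one carbon-carbon double bond, C3-C10, with a methylene end at C10, while C3 carries no hydrogen. The central carbon of the isopropyl group bears two methyl groups and one hydrogen and stands directly on C3. Two new bonds link the molecules: C2-C3 forms between the ring carbon C2 and the substituted alkene carbon, and C6-C10 forms between the ring carbon C6 and the methylene end. The alkene bond C3-C10 drops to a single bond. Inside the ring, C2-N4, N7-C6, C1-C2 and C6-N8 each drop to a single bond, and N4-N7 and C1-N8 each rise to a double bond. No bond breaks and no atom leaves, so the product holds every atom of both molecules. The product `CC(C)[C@@:3]1(C)[CH2:10][C@@H:6]2[N:8]=[CH:1][C@H:2]1[N:4]=[N:7]2` is a bicyclic cage with C2 and C6 as bridgeheads, each bearing one hydrogen, joined by three two-atom bridges: the imine unit of C1 and N8, the azo unit of N4 and N7, and the new saturated unit of C3 and C10, in which C3 keeps its methyl and isopropyl groups. Counted from the separated molecules; in this class two molecules meet at the saddle point; all at B3LYP-D3(BJ)/def2-SVP in the gas phase, the geometries and harmonic frequencies too. Vibrations keep half a quantum each even at absolute zero: the zero-point energy; its change on the way to the saddle point goes into the barrier. A correction of +1.9 kcal/mol leads from 17.9 kcal/mol in electronic energy to 19.8 kcal/mol with zero-point energy. Over 223 counted reactions of the class: a median of +1.8 kcal/mol, +1.5 kcal/mol to +2.1 kcal/mol for four in five. Adding 1.8 kcal/mol to the electronic barrier of each of these reactions gave the one with zero-point energy to within 0.3 kcal/mol in at least four cases in five: the margin to keep. Here: 19.7 kcal/mol by the sum, 19.8 kcal/mol by the calculation: 0.1 kcal/mol apart, inside the margin.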